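Which bonds change when these two molecules react, and how does the energy run along the way?

Let us take it slowly and begin with the drawing itself: `C1COC([CH2:9][OH:7])O1.CC/[CH:1]=[N:5]/C>>C1COC([CH:9]=[O:7])O1.CC[CH2:1][NH:5]C`. On the left stand two molecules. The first holds a five-membered ring with three carbons and two oxygens. Attached to that ring, at the carbon between the two ring oxygens, is C9. This C9 carries O7 and two hydrogens, one of them named H9, and O7 carries H7. The second molecule has a double bond between C1 and N5. An ethyl group and one hydrogen sit on C1, and a methyl group sits on N5. Notice that C9 and O7 are neighbours, and that C1 and N5 are neighbours.

Now read the right side the same way, atom by atom. There, the former H9 sits on C1 and the former H7 sits on N5. So two bonds form, H9-C1 and H7-N5, and two break, H9-C9 and O7-H7. C9-O7 rises to a double bond, and C1-N5 drops to a single bond. The ring, the ethyl group and the methyl group stay as drawn. As drawn, from left to right, this step is an uncatalysed transfer of two hydrogens from an alcohol to an imine.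

Two hydrogens move here, H7 and H9, and the drawing leaves open how they move. We need two conventions for the walk along the path. For the energies, the setting, unless another is named: electronic energy, B3LYP-D3(BJ)/def2-SVP, the gas phase, with a barrier measured from the complex of the two partners. For the bonds, the bond orders are of Wiberg's kind, in the IAO basis and the charges are IAO charges.

Keep your eye on H7 and H9, and on the atoms each is bound to and heading for. In the computed path, 24% of the way along the stretch of the path in which the bonds change, the electronic energy at B3LYP-D3(BJ)/def2-SVP in the gas phase lies 23.4 kcal/mol above the complex of the two partners; H9-C1 measures 1.72 Å (bond order 0.11), H7-N5 measures 1.40 Å (0.29), H9-C9 measures 1.13 Å (0.81), O7-H7 measures 1.08 Å (0.59).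

Now, where does the transition state lie? The transition state lies at 45% of the stretch of the path in which the bonds change. The climb up to it comes out as a barrier of 31.8 kcal/mol at B3LYP-D3(BJ)/def2-SVP in the gas phase, in electronic energy, above the complex of the two partners. Beside it stands a barrier of 37.6 kcal/mol at ωB97M-V/def2-TZVP//B3LYP-D3(BJ)/def2-SVP in the gas phase, in electronic energy, above the complex of the two partners.

How far have the four bonds come at the transition state? At the transition state the four forming and breaking bonds stand, on average, at 52% of their change in bond order; under 40% counts as early and over 60% as late, so it is central; the per cent of the stretch measures something else, the place on the way.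

And do the bonds change together or one after the other? Along the path H9-C9 lags behind O7-H7, and along the path H9-C1 lags behind H7-N5. Counted along the path, O7-H7 has made half of its change by 35% of the stretch of the path in which the bonds change, and H9-C9 has made half of its change by 53% of that stretch. Along the path the bonds change in one stage.

Go on now to H9, between C9 and C1. 76% of the way along the stretch of the path in which the bonds change, the electronic energy at B3LYP-D3(BJ)/def2-SVP in the gas phase lies 20.0 kcal/mol above the complex of the two partners; H9-C1 measures 1.16 Å (bond order 0.77), H7-N5 measures 1.02 Å (0.83), H9-C9 measures 1.69 Å (0.14), O7-H7 measures 1.73 Å (0.07). At 76% of that stretch the path is not yet at its end: the energy there lies 11.1 kcal/mol above the minimum at the product end of the path. The step has an 8.9 kcal/mol reaction energy at B3LYP-D3(BJ)/def2-SVP in the gas phase, in electronic energy, between the minima at the two ends of the path.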